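What is the barrier of this step, if one saddle point can carry several numbers?

Let us start from the drawing, `[F:8][C:9][F:2].CC(C)(CC#N)[C:4]#[CH:5]>>CC(C)(CC#N)[C:4]1=[CH:5][C@@:9]1([F:8])[F:2]`. C9 is the carbene carbon, and it carries the two fluorine atoms F8 and F2 and nothing else. C5 is the terminal alkyne carbon and carries one hydrogen. C4 is the other alkyne carbon, and next to it sits a quaternary carbon with two methyl groups and a cyanomethyl arm. The cyano group therefore lies two saturated carbons away from the triple bond. The new bonds are C9-C5 and C9-C4, so C9 ends up joined to both alkyne carbons.

As drawn, from left to right, this step is an addition of a singlet carbene to an alkyne (a cyclopropene forms).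

From these structures one would expect a sluggish carbene, since the fluorine atoms should donate lone-pair density into its empty p orbital. A real barrier should therefore stand in the way of the addition. The forecaster thought the cyano group too distant to conjugate with the triple bond, and that its weak inductive pull would raise the barrier by a small amount. The forecaster reasoned that the cyclopropene ring would cost energy, but that two new carbon-carbon bonds and the loss of a reactive carbene should leave the step clearly downhill.

What follows is electronic energy at ωB97M-V/def2-TZVP on geometries from B3LYP-D3(BJ)/def2-SVP in the gas phase wherever nothing else is named, with each barrier counted from the separated molecules.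

For this saddle point the calculation arrives at a barrier in electronic energy above the separated molecules at ωB97M-V/def2-TZVP//B3LYP-D3(BJ)/def2-SVP in the gas phase that comes to 11.4 kcal/mol. Concerning that climb, the blind forecast of 10.0 kcal/mol for the barrier in electronic energy above the separated molecules at ωB97M-V/def2-TZVP//B3LYP-D3(BJ)/def2-SVP in the gas phase was 1.4 kcal/mol too low, which counts as a hit.

Now we keep the structures and change the method. On the geometries optimised at B3LYP-D3(BJ)/def2-SVP, the saddle point's and those of the minima on both sides, the barrier in electronic energy above the separated molecules in the gas phase comes to 4.4 kcal/mol at B3LYP-D3(BJ)/def2-SVP, 2.8 kcal/mol at PBE0-D3(BJ)/def2-SVP, 8.2 kcal/mol at ωB97X-D/def2-SVP, 10.7 kcal/mol at ωB97X-D/def2-TZVP and 11.4 kcal/mol at ωB97M-V/def2-TZVP.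

Take the moves away from the method that made the geometries one at a time. Going from B3LYP-D3(BJ)/def2-SVP to PBE0-D3(BJ)/def2-SVP//B3LYP-D3(BJ)/def2-SVP, in electronic energy in the gas phase, lowers the barrier, counted from the separated molecules, by 1.6 kcal/mol. Next, going from B3LYP-D3(BJ)/def2-SVP to ωB97X-D/def2-SVP//B3LYP-D3(BJ)/def2-SVP, in electronic energy in the gas phase, raises the barrier, counted from the separated molecules, by 3.8 kcal/mol. Then going from B3LYP-D3(BJ)/def2-SVP to ωB97X-D/def2-TZVP//B3LYP-D3(BJ)/def2-SVP, in electronic energy in the gas phase, raises the barrier, counted from the separated molecules, by 6.3 kcal/mol.

The medium is the last thing varied, with the method held at the one that made the geometries. Going from the gas phase to a conductor-like polarizable continuum model of acetonitrile at B3LYP-D3(BJ)/def2-SVP, in electronic energy, raises the barrier, counted from the separated molecules, by 1.4 kcal/mol. Beside that, going from the gas phase to the SMD (solvation model based on density) continuum model of acetonitrile at B3LYP-D3(BJ)/def2-SVP, in electronic energy, moves the barrier, counted from the separated molecules, by 0.5 kcal/mol, which counts as about the same. For the other solvent, going from the gas phase to a conductor-like polarizable continuum model of toluene at B3LYP-D3(BJ)/def2-SVP, in electronic energy, moves the barrier, counted from the separated molecules, by 0.8 kcal/mol, which counts as about the same. Last of all, going from the gas phase to the SMD (solvation model based on density) continuum model of toluene at B3LYP-D3(BJ)/def2-SVP, in electronic energy, lowers the barrier, counted from the separated molecules, by 1.4 kcal/mol.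

Where the step leads is the final question. The path ends with a reaction energy in electronic energy between the minima at the two ends of the path at ωB97M-V/def2-TZVP//B3LYP-D3(BJ)/def2-SVP in the gas phase that comes to -47.3 kcal/mol. The same path shows a reaction energy in electronic energy between the minima at the two ends of the path at B3LYP-D3(BJ)/def2-SVP in the gas phase that comes to -52.1 kcal/mol. The two sides also have a reaction energy in electronic energy between the separate, relaxed molecules of the two sides at ωB97M-V/def2-TZVP//B3LYP-D3(BJ)/def2-SVP in the gas phase that comes to -50.3 kcal/mol. As for that last figure, the blind forecast of -46.0 kcal/mol for the reaction energy in electronic energy between the separate, relaxed molecules of the two sides at ωB97M-V/def2-TZVP//B3LYP-D3(BJ)/def2-SVP in the gas phase was 4.3 kcal/mol too high.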